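`[NH:2]=[CH2:7].N[CH:4]=[O:5]`

At the saddle point the reacting atoms N2, C7, O5, C4 and H4 form a ring of five atoms, and every bond that forms or breaks lies in it. The two molecules that enter are `[NH:2]=[CH2:7]` and `N[CH:4]=[O:5]`; what leaves is `[NH2+]=[C-:4][O:5][CH2:7][NH2:2]`.

What has to happen to get from one side to the other? O5 of the formyl group meets the methylene carbon, and O5-C7 forms. H4 leaves its carbon: C4-H4 breaks, and H4-N2 forms. Within the imine, C7-N2 drops to a single bond. Within the amide, C4-O5 drops to a single bond, and the bond from C4 to its nitrogen rises to a double bond. In the product as drawn, C4 carries a formal negative charge and the nitrogen beside it a formal positive one.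

How high is the saddle point that these changes pass through? A convention comes before any energy: what follows is electronic energy at B3LYP-D3(BJ)/def2-SVP in the gas phase wherever nothing else is named, with each barrier counted from the separated molecules. The optimised structures then yield a 30.4 kcal/mol barrier in electronic energy above the separated molecules at B3LYP-D3(BJ)/def2-SVP in the gas phase.

What does the dispersion term contribute to that number? With the term left out, the calculation finds a 33.3 kcal/mol barrier in electronic energy above the separated molecules at B3LYP/def2-SVP//B3LYP-D3(BJ)/def2-SVP in the gas phase. Put as a shift, at B3LYP-D3(BJ)/def2-SVP, in electronic energy, the D3(BJ) dispersion term lowers the barrier, counted from the separated molecules, by 2.9 kcal/mol.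

What do the two remaining levels give for the same step? These energies are single points on the structures already optimised. The one taken up next has a 35.7 kcal/mol barrier in electronic energy above the separated molecules at M06-2X/def2-TZVP//B3LYP-D3(BJ)/def2-SVP in the gas phase. Set against the geometry's own level, in electronic energy in the gas phase, the change from B3LYP-D3(BJ)/def2-SVP to M06-2X/def2-TZVP//B3LYP-D3(BJ)/def2-SVP raises the barrier, counted from the separated molecules, by 5.3 kcal/mol.

And the remaining level? Here the step has a 35.6 kcal/mol barrier in electronic energy above the separated molecules at ωB97M-V/def2-TZVP//B3LYP-D3(BJ)/def2-SVP in the gas phase. Against the geometry's own level, in electronic energy in the gas phase, the change from B3LYP-D3(BJ)/def2-SVP to ωB97M-V/def2-TZVP//B3LYP-D3(BJ)/def2-SVP raises the barrier, counted from the separated molecules, by 5.2 kcal/mol.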